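`[BH3-:7][NH3+:3].C1COC([C:8](C2CC2)=[O:9])O1>>[BH2:7][NH2:3].C1COC([C@@H:8](C2CC2)[OH:9])O1`

`[BH3-:7][NH3+:3].Clc1ccc([C:8](C2CC2)=[O:9])cc1>>[BH2:7][NH2:3].Clc1ccc([C@@H:8](C2CC2)[OH:9])cc1`

Taken from left to right as drawn, the one reaction is a transfer of two hydrogens from an amine borane to a carbonyl group and so is the other.

The single change between the two structures is the group on C8: the 1,3-dioxolan-2-yl member has a 1,3-dioxolan-2-yl group there, and the 4-chlorophenyl member has a 4-chlorophenyl group. On the left-hand side, each member holds the amine borane and a ketone whose carbonyl carbon C8 carries a cyclopropyl ring and the member's own group. On the right-hand side, each member holds a secondary alcohol and a boron-nitrogen molecule with two hydrogens on B7 and two on N3. The right-hand sides have two bonds that the left-hand sides do not: H3-O9 forms and H7-C8 forms. Two bonds of the left-hand sides are gone: H3-N3 breaks and B7-H7 breaks. C8-O9 drops to a single bond. On both sides, the changed group sits directly on C8, one of the atoms whose bonds change. The 1,3-dioxolan-2-yl group is attached through the ring carbon between its two oxygens, and the 4-chlorophenyl group through the ring carbon para to the chlorine.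

What is compared throughout is the electronic reaction energy in the gas phase; one definition serves both members: right-hand side less left-hand side, taken between the separate, relaxed molecules of the two sides; the structures of reactants and products were optimised once, at B3LYP-D3(BJ)/def2-SVP, and both levels use them; lower means further towards the negative; at 1.0 kcal/mol or less apart, two reaction energies are too close to call.

Taken at B3LYP-D3(BJ)/def2-SVP, the reaction energy is -21.4 kcal/mol in the 1,3-dioxolan-2-yl member's case and -13.1 kcal/mol in the 4-chlorophenyl member's; the two differ by 8.3 kcal/mol, with the 1,3-dioxolan-2-yl member the lower.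

The 1,3-dioxolan-2-yl member has a reaction energy of -20.8 kcal/mol at B3LYP-D3(BJ)/def2-TZVP, the 4-chlorophenyl member one of -13.7 kcal/mol: the 1,3-dioxolan-2-yl member is lower in reaction energy by 7.1 kcal/mol.

Run the 4-chlorophenyl member's reaction forwards and the 1,3-dioxolan-2-yl member's backwards, on paper: the energy of that exchange is the 4-chlorophenyl member's reaction energy less the 1,3-dioxolan-2-yl member's.

As the level changes, the 1,3-dioxolan-2-yl member's reaction energy shifts by +0.6 kcal/mol, the 4-chlorophenyl member's by -0.6 kcal/mol: the difference goes from +8.3 kcal/mol to +7.1 kcal/mol, a change of 1.2 kcal/mol.

From 249 reactions of this class 271 pairs were formed and counted: this change of level shifts a reaction energy by 0.5 kcal/mol and the difference within a pair by 0.4 kcal/mol, median sizes; in eight pairs out of ten the difference changes by at most 1.0 kcal/mol; a lower member is named at B3LYP-D3(BJ)/def2-SVP in 198 pairs; at B3LYP-D3(BJ)/def2-TZVP that member stays lower in 187, gives way in none, and the call is too close in 11; that count includes this pair.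

For a pair of the class that was not counted, take the difference at B3LYP-D3(BJ)/def2-TZVP to be its value at B3LYP-D3(BJ)/def2-SVP: within 1.0 kcal/mol of that value eight times out of ten; the lower member stays the lower in 187 of 198 pairs that can be ranked; for a single reaction energy the median shift is 0.5 kcal/mol, above the difference's 0.4 kcal/mol yet under two times that; what is measured is the change of level, not the error of either level.

This pair: a change of 1.2 kcal/mol in the difference, outside the 1.0 kcal/mol that covers eight pairs in ten; and the 1,3-dioxolan-2-yl member keeps the lower reaction energy from B3LYP-D3(BJ)/def2-SVP to B3LYP-D3(BJ)/def2-TZVP.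

How often such an estimate holds was counted on some computed cases of the class; for further cases it may hold less often.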